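The forecaster thought of the nitro group as soon as it saw the structures. The step in view is `C[C:8](C)=[CH:1][N+](=O)[O-].C[C:5](=[O:6])[O:10][OH:9]>>C[C:8]1(C)[C@H:1]([N+](=O)[O-])[O:9]1.C[C:5]([OH:6])=[O:10]`. The step drawn here, read from left to right, is an epoxidation of an alkene by a peracid (the Prilezhaev reaction). Partner A is `C[C:8](C)=[CH:1][N+](=O)[O-]`, which bears C1 and C8, and partner B is `C[C:5](=[O:6])[O:10][OH:9]`, which bears H9, C5, O6, O9 and O10. The drawing fixes the bookkeeping. C8-O9 and C1-O9 form, H9-O6 forms, and O9-H9 and O9-O10 break. C8-C1 drops to a single bond, C5-O6 drops to a single bond, and O10-C5 rises to a double bond. C1 bears the nitro group, and C8 bears two methyl groups.

The forecaster reasoned that the nitro group would pull electron density out of the double bond. To the forecaster, such an alkene would be a poor nucleophile toward the electrophilic oxygen O9. The forecaster argued that conjugation between the nitro group and the double bond would be lost on the way up, at additional cost. The forecaster judged that the two methyl groups on C8 should offset part of this. The forecaster concluded that the barrier should be raised on balance.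

For the geometry, the forecaster reasoned that O9-O10 should be stretched but still intact at the transition state, since the oxygen transfer would be the core event. The forecaster pictured the proton transfer to O6 as a relay that would follow the electronic reorganization. H9 should stay bonded mainly to O9, while the H9-O6 distance should shorten. The forecaster reasoned that a deactivated alkene should shift the transition state somewhat later. It also reasoned that the forming carbon-oxygen bonds would remain long. The forecaster concluded that the transition state should be central.

Now the calculation, and with it the question of height. Here the level is ωB97X-D/def2-TZVP//B3LYP-D3(BJ)/def2-SVP in the gas phase, energies are told in electronic energy with zero-point energy and a barrier is measured from the complex of the two partners, save where something else is named. What does the climb cost each partner? The electronic distortion energy of partner A at B3LYP-D3(BJ)/def2-SVP in the gas phase, 2.6 kcal/mol, is smaller than that of partner B, 30.2 kcal/mol. Set against that stands an electronic interaction energy of -17.1 kcal/mol between the two distorted partners at the transition state at B3LYP-D3(BJ)/def2-SVP in the gas phase. For the climb itself, on the geometries optimised at B3LYP-D3(BJ)/def2-SVP, the saddle point's and those of the minima on both sides, the barrier in electronic energy with zero-point energy above the complex of the two partners in the gas phase comes to 21.0 kcal/mol at B3LYP-D3(BJ)/def2-SVP, 20.6 kcal/mol at B3LYP/6-31G(d), 19.9 kcal/mol at B3LYP-D3(BJ)/6-31G(d), 30.3 kcal/mol at ωB97X-D/def2-SVP and 30.3 kcal/mol at ωB97X-D/def2-TZVP. The blind forecast of 21.0 kcal/mol for the barrier in electronic energy with zero-point energy above the complex of the two partners at ωB97X-D/def2-TZVP//B3LYP-D3(BJ)/def2-SVP in the gas phase proved 9.3 kcal/mol too low. Between the two ends of the step, the calculation places a reaction energy of -54.9 kcal/mol between the minima at the two ends of the path, in electronic energy with zero-point energy at ωB97X-D/def2-TZVP//B3LYP-D3(BJ)/def2-SVP in the gas phase.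

What does the geometry at the top of the climb look like? Two lengths describe the bond that H9 has to O9: O9-H9 at 0.99 Å at the reactant end of the path and O9-H9 at 1.03 Å at the transition state. For the bond that H9 makes to O6, the path offers H9-O6 at 0.98 Å at the product end of the path and H9-O6 at 1.52 Å at the transition state. The forecast of 1.65 Å for H9-O6 proved 0.13 Å too long. Next comes the peroxide bond, with O9-O10 at 1.43 Å at the reactant end of the path and O9-O10 at 1.86 Å at the transition state. The forecast of 1.86 Å for O9-O10 proved exactly right, which counts as a hit. At the two alkene carbons, C8-O9 at the transition state, 1.96 Å, is shorter than C1-O9, 2.04 Å.

By bond order is meant the Wiberg bond order in the IAO basis, by charge the IAO charge, at B3LYP-D3(BJ)/def2-SVP. In these terms, the bond order of C8-O9 at the transition state, 0.34, and that of C1-O9, 0.34, are about the same. Among the bonds that break, the bond order of O9-O10 at the transition state, 0.49, is smaller than that of O9-H9, 0.66. On the flow of charge between the molecules, partner A has given up 0.29 e of charge at the transition state, and partner B has taken up 0.29 e of charge at the transition state. The oxygen that stays with the acid carries a charge of -0.15 e on O10 at the reactant end of the path and a charge of -0.34 e on O10 at the transition state.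

How far has each bond travelled by the top? C8-O9 has covered 39% of the way to its product bond order, and C1-O9 has covered 34% of the way to its product bond order. On the peroxide side, O9-O10 has covered 50% of the way to its product bond order. For the two bonds to the proton, H9-O6 has covered 20% of the way to its product bond order, and O9-H9 has covered 17% of the way to its product bond order. Along the path the bonds change in one stage, and along the path O9-O10 changes before O9-H9. On average the several forming and breaking bonds stand at 32% of their change in bond order at the transition state. The blind forecast that the transition state would be central does not hold: the transition state is early.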